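`F[C:2]([CH:3]=[CH2:8])=[CH2:6].O=[N+]([O-])[CH:9]=[CH2:4]`

Two bonds have to be made: C8-C4 forms and C6-C9 forms. No bond breaks outright. I start from the diene `F[C:2]([CH:3]=[CH2:8])=[CH2:6]` and the nitroalkene `O=[N+]([O-])[CH:9]=[CH2:4]`. C8 and C6 are the two methylene ends of the diene. C2 carries the fluorine. C9 carries the nitro group, and C4 is the methylene end of the alkene.

Now the bookkeeping inside each partner. C8-C3 drops to a single bond. C2-C6 drops to a single bond. C4-C9 drops to a single bond. C3-C2 rises to a double bond. That leaves me with `O=[N+]([O-])[C@@H:9]1[CH2:6][C:2](F)=[CH:3][CH2:8][CH2:4]1`, a cyclohexene with the fluorine on its double bond. The nitro-bearing C9 is joined to C6, and C6 is joined to the fluorine-bearing C2. I commit to that connectivity.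

At the saddle point the reacting atoms form a ring of six atoms, and its shape is exo.

What is open? How high is the barrier? And how does that number differ when other levels are applied as single points to the same optimised structures, saddle point and minima alike?

I need a convention before any energy: the level is B3LYP-D3(BJ)/def2-SVP in the gas phase and the energies are given in electronic energy, unless something else is named; a barrier is counted from the separated molecules.

For the barriers I take the levels one by one as they are named. In the calculation, the barrier in electronic energy above the separated molecules in the gas phase, always with the saddle point and the minima on both sides as optimised at B3LYP-D3(BJ)/def2-SVP, comes to 10.4 kcal/mol at B3LYP-D3(BJ)/def2-SVP, 8.5 kcal/mol at PBE0-D3(BJ)/def2-SVP, 10.9 kcal/mol at PBE0-D3(BJ)/def2-TZVP, 17.5 kcal/mol at ωB97M-V/def2-TZVP and 17.6 kcal/mol at ωB97X-D/def2-TZVP.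

Next, the reaction energies, in the same order. The optimisation level yields a reaction energy of -50.4 kcal/mol in electronic energy between the separate, relaxed molecules of the two sides at B3LYP-D3(BJ)/def2-SVP in the gas phase. Then I get a reaction energy of -60.8 kcal/mol in electronic energy between the separate, relaxed molecules of the two sides at PBE0-D3(BJ)/def2-SVP//B3LYP-D3(BJ)/def2-SVP in the gas phase. With the other basis set there is a reaction energy of -53.7 kcal/mol in electronic energy between the separate, relaxed molecules of the two sides at PBE0-D3(BJ)/def2-TZVP//B3LYP-D3(BJ)/def2-SVP in the gas phase. Then comes a reaction energy of -50.2 kcal/mol in electronic energy between the separate, relaxed molecules of the two sides at ωB97M-V/def2-TZVP//B3LYP-D3(BJ)/def2-SVP in the gas phase. The remaining level has a reaction energy of -50.0 kcal/mol in electronic energy between the separate, relaxed molecules of the two sides at ωB97X-D/def2-TZVP//B3LYP-D3(BJ)/def2-SVP in the gas phase.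

Now the shifts against the level of the geometry, same order again. To begin, going from B3LYP-D3(BJ)/def2-SVP to PBE0-D3(BJ)/def2-SVP//B3LYP-D3(BJ)/def2-SVP, in electronic energy in the gas phase, lowers the barrier, counted from the separated molecules, by 1.9 kcal/mol. Next, going from B3LYP-D3(BJ)/def2-SVP to PBE0-D3(BJ)/def2-TZVP//B3LYP-D3(BJ)/def2-SVP, in electronic energy in the gas phase, moves the barrier, counted from the separated molecules, by 0.5 kcal/mol, which counts as about the same. Then going from B3LYP-D3(BJ)/def2-SVP to ωB97M-V/def2-TZVP//B3LYP-D3(BJ)/def2-SVP, in electronic energy in the gas phase, raises the barrier, counted from the separated molecules, by 7.1 kcal/mol. Finally, going from B3LYP-D3(BJ)/def2-SVP to ωB97X-D/def2-TZVP//B3LYP-D3(BJ)/def2-SVP, in electronic energy in the gas phase, raises the barrier, counted from the separated molecules, by 7.2 kcal/mol.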